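Notes to self on the oxygen swap in `C[C@H](OO)C(C)(C)O`. The forecaster's first thought on seeing the structures was that two oxygen substituents would trade places between two neighbouring carbons in one event. Written with labels, the reaction is `C[C:6](C)([OH:7])[C@H:8](C)[O:3]O>>C[C:6](C)([O:3]O)[C@@H:8](C)[OH:7]`. The hydroxyl oxygen O7 sits on C6, the carbon that carries two methyl groups. The hydroperoxy oxygen O3 sits on C8, the carbon with one methyl group and one hydrogen. On the way to `C[C@@H:8]([OH:7])[C:6](C)(C)[O:3]O`, C6-O7 breaks and C8-O3 breaks, while C6-O3 forms and C8-O7 forms. The reacting atoms C6, O7, C8 and O3 make up a ring of four atoms at the transition state.

Now the forecast, kept short. The forecaster reasoned that electrons would have to be redistributed across a tight ring with poor overlap. It expected both carbons to take on partial positive character and both oxygens partial negative character. The forecaster thought that the two methyl groups on C6 would help that carbon to carry cationic character. It also thought that the hydroperoxy oxygen would be the weaker donor of the two oxygens, so that the charge build-up would not be relieved well. From all this the forecaster concluded that the exchange should be costly. On the position of the saddle point, the forecaster argued that the two ends of the path should differ only marginally in energy, so that the transition state should lie midway. For the two breaking bonds it expected a clear stretch, and it expected the bond at C6 to be the longer one, since in the forecaster's view that centre would tolerate loosening better.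

On to the geometry. I start at the minimum, where the optimised structure has C6-O7 measuring 1.43 Å at the reactant end of the path and C8-O3 measuring 1.42 Å. At the saddle point I find C6-O7 measuring 1.93 Å at the transition state. For this bond, the forecast of 1.98 Å for C6-O7 came out 0.05 Å too long, which counts as a hit. The other breaking bond comes next, with C8-O3 measuring 2.04 Å. The forecast of 1.94 Å for C8-O3 came out 0.10 Å too short, which counts as a hit. The guess that the breaking bond at C6 would be the longer of the two did not hold, however. For the two new bonds the saddle point shows C6-O3 measuring 2.14 Å and C8-O7 measuring 1.90 Å. The structure is a proper saddle point, with a single imaginary frequency of 758i cm-1.

How far has each bond come? A convention is needed here: charges are IAO charges and bond orders are Wiberg bond orders in the IAO basis, at B3LYP-D3(BJ)/def2-SVP. On the breaking side, C6-O7 stands at 61% of its change in bond order at the transition state, and C8-O3 stands at 70% of its change in bond order. On the forming side, C6-O3 stands at 24% of its change in bond order, and C8-O7 stands at 42% of its change in bond order. Over the whole set, the four forming and breaking bonds have made 49% of their change in bond order on average. Where the saddle point lies on the path: the blind forecast that the transition state would be central holds: this is a central transition state. Worth noting for later is a synchronicity of 0.78 at the transition state, and also that the path runs in one stage.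

Charges, each beside its value at the minimum. O3 goes from a charge of -0.24 e on O3 at the reactant end of the path to a charge of -0.44 e on O3 at the transition state. O7 goes from a charge of -0.54 e on O7 at the reactant end of the path to a charge of -0.63 e on O7 at the transition state.

Energies come at the end of these notes. The convention: the level is ωB97M-V/def2-TZVP//B3LYP-D3(BJ)/def2-SVP in the gas phase and the energies are given in electronic energy, unless something else is named; a barrier is counted from the minimum at the reactant end of the path. The two ends of the path are linked by a reaction energy in electronic energy between the minima at the two ends of the path at ωB97M-V/def2-TZVP//B3LYP-D3(BJ)/def2-SVP in the gas phase that comes to -0.3 kcal/mol. For the height I keep two other functionals alongside. One of them returns a barrier of 75.1 kcal/mol in electronic energy above the minimum at the reactant end of the path at B3LYP-D3(BJ)/def2-SVP in the gas phase. Another returns a barrier of 84.4 kcal/mol in electronic energy above the minimum at the reactant end of the path at M06-2X/def2-TZVP//B3LYP-D3(BJ)/def2-SVP in the gas phase. The value I will quote is a barrier of 78.3 kcal/mol in electronic energy above the minimum at the reactant end of the path at ωB97M-V/def2-TZVP//B3LYP-D3(BJ)/def2-SVP in the gas phase. On the height of the climb, the blind forecast of 52.0 kcal/mol for the barrier in electronic energy above the minimum at the reactant end of the path at ωB97M-V/def2-TZVP//B3LYP-D3(BJ)/def2-SVP in the gas phase came out 26.3 kcal/mol too low.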